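`CC[C:9](C(=O)OC)=[N+:4]=[N-:6].C[C:1]#[C:7]Br`

Start with the ring of the reacting atoms: at the saddle point they form a ring of five atoms, running C9, N4, N6, C1, C7 and back to C9, in this reaction: `CC[C:9](C(=O)OC)=[N+:4]=[N-:6].C[C:1]#[C:7]Br>>CC[C@@:9]1(C(=O)OC)[N:4]=[N:6][C:1](C)=[C:7]1Br`.

The step drawn here, read from left to right, is a 1,3-dipolar cycloaddition of a diazo compound to an alkyne.

Take the diazo compound first, `CC[C:9](=[N+:4]=[N-:6])C(=O)OC`. Its carbon C9 carries an ethyl group and a methyl ester group, the ester attached through its carbonyl carbon, and there is no hydrogen on C9. C9 is double-bonded to N4, which has a formal plus charge. N4 is in turn double-bonded to the terminal N6, which has a formal minus charge. So the chain C9, N4, N6 has two ends open to a partner: C9 and N6.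

The alkyne is `C[C:1]#[C:7]Br`, a short molecule with a triple bond between C1 and C7. C1 bears a methyl group and C7 bears a bromine atom, so the two ends of the triple bond differ. As drawn, C9 meets the bromine-bearing C7, and N6 meets the methyl-bearing C1.

Now the bonds. Two bonds form: C9-C7 and N6-C1. C9-N4 drops to a single bond. C7-C1 drops to a double bond. N4-N6 is drawn double on both sides of the arrow. Nothing leaves: every atom of the two molecules is still there on the right-hand side.

The product is a neutral ring of five atoms, holding a nitrogen-nitrogen double bond and a carbon-carbon double bond. C9 now has four single bonds, to the ethyl group, the ester group, N4 and C7, and it is a stereocentre, drawn with one defined configuration. C7 bears the bromine and C1 the methyl group, and these two carbons are joined by the ring's carbon-carbon double bond.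

Both barriers count from the separated molecules, at B3LYP-D3(BJ)/def2-SVP, with geometries and harmonic frequencies of that level, as ideal gases at 298.15 K and 1 atm each; in this class two molecules meet at the saddle point.

Added here are the changes in zero-point energy and thermal enthalpy and the entropy term, which is minus the temperature times the change in entropy.

The barrier goes from 13.5 kcal/mol in electronic energy to 26.2 kcal/mol in free energy: by +12.7 kcal/mol.

By itself the entropy term is +12.4 kcal/mol: two molecules that moved freely are one unit at the saddle point, and that motion is now vibration.

Four in five of 227 counted reactions of the class show a correction from +11.6 kcal/mol to +14.4 kcal/mol, median +12.8 kcal/mol; here it lies inside that range.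

Adding 12.8 kcal/mol to the electronic barrier of each of these reactions gave the one in free energy to within 1.6 kcal/mol in at least four cases in five: the margin to keep.

This reaction's own sum, 26.3 kcal/mol, misses the computed 26.2 kcal/mol by 0.1 kcal/mol: inside the margin.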